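What happens when this silyl diazo compound meets this ketone with a triple bond, and how high is the barrier?

Let us go slowly and read the structures. Take the diazo compound, `C[Si](C)(C)[CH:4]=[N+:9]=[N-:2]`. Its carbon C4 carries a trimethylsilyl group and one hydrogen. C4 is double-bonded to N9, which bears a formal plus charge, and N9 is double-bonded to the terminal N2, which bears a formal minus charge. Now take the other molecule, `CC(=O)[C:7]#[CH:8]`. Its triple bond joins C7 to C8. C7 carries the acetyl group, and C8 carries a hydrogen. So one reacting carbon of the diazo compound has silicon on it, and the two carbons of the triple bond differ: one has the carbonyl next to it, the other has a hydrogen.

Next, look at the product, `CC(=O)[C:7]1=[CH:8][C@H:4]([Si](C)(C)C)[N:9]=[N:2]1`. C4 is now bonded to C8, and N2 is bonded to C7, so the chain of C4, N9 and N2 has closed onto the former triple bond and a ring stands where there was none. The carbon with the silicon has joined the carbon with the hydrogen, and the terminal nitrogen has joined the carbon with the acetyl group. Two new bonds form, C4-C8 and N2-C7. C4-N9 drops to a single bond, and C8-C7 drops to a double bond. N9 and N2 are joined by a double bond in both drawings, and the product carries no formal charges. In the calculation all of this is a single step with one saddle point, where the reacting atoms form a ring of five atoms.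

Energies are electronic, at B3LYP-D3(BJ)/def2-SVP; the barrier is counted from the complex of the two partners; each number in a solvent rests on single points at the gas-phase geometries and is set against the gas phase; 0.5 kcal/mol or less counts as about the same. The calculation gives a barrier of 13.3 kcal/mol in the gas phase. At this saddle point C4 and C8 are the atoms of one new bond, N2 and C7 those of the other. In the conductor-like model acetonitrile lowers the barrier by 2.4 kcal/mol and toluene lowers it by 1.2 kcal/mol. In SMD acetonitrile lowers the barrier by 2.3 kcal/mol and toluene lowers it by 1.2 kcal/mol. Which of the two continuum models is used, the conductor-like one or SMD, moves the barrier by no more than 0.5 kcal/mol for either solvent. The acetyl group stays on C7 and the trimethylsilyl group stays on C4 from start to finish. By charge is meant the IAO charge. The labelled atoms are C4, N9 and N2 of the diazo unit and C7 and C8 of the triple bond, and at them C4-C8 and N2-C7 form while C4-N9 drops to a single bond and C8-C7 drops to a double bond. Signs aside, the labelled atoms bear 0.23 e less charge at the transition state than at the reactant end of the path. Take 100 steps computed alike whose labelled atoms bear over 0.10 e less charge, signs aside, at the transition state: acetonitrile in the conductor-like model lowers the barrier in 31 of them, leaves it about the same in 35 and raises it in 34; this step is among the 31 with the lower barrier; in SMD acetonitrile lowers this step's barrier.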